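`FC(F)(F)c1ccc([N:8]=[N+:6]=[N-:9])cc1.c1coc(C[C:7]#[CH:5])n1`

We have two bonds to make, N8-C7 and N9-C5, and the whole step stands on the board: `FC(F)(F)c1ccc([N:8]=[N+:6]=[N-:9])cc1.c1coc(C[C:7]#[CH:5])n1>>FC(F)(F)c1ccc(-[n:8]2[n:6][n:9][cH:5][c:7]2Cc2ncco2)cc1`. Let us read it slowly. On the left, N8 carries the benzene ring with the trifluoromethyl group para to it, N6 is the middle atom of the chain and N9 is its free end. In the other molecule, C5 is the terminal alkyne carbon with its hydrogen, and C7 carries the methylene link to the oxazole ring. N8 bonds to the inner alkyne carbon and N9 to the terminal one. Nothing in the drawing has to break: C7-C5 starts as the triple bond and stays as a bond between ring neighbours, and N6-N9 stays as well, now as a ring bond. The product carries a new five-membered ring, and the oxazole and the benzene ring are drawn as they were.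

As drawn, from left to right, this step is a 1,3-dipolar cycloaddition of an azide to an alkyne.

Now for the energy. The saddle point and the minima on both sides are optimised at B3LYP-D3(BJ)/def2-SVP, and every other level we meet is a single-point energy on those same structures. How high is the saddle point above the separated molecules? How far does that number differ from level to level, with the structures held still? What value does the reaction energy take at each level? Here the level is B3LYP-D3(BJ)/def2-SVP in the gas phase, energies are told in electronic energy and a barrier is measured from the separated molecules, save where something else is named.

We take the shifts before any barrier. Three other levels stand on the board. We begin with the one whose functional stands alone, then take the pair that share a functional, in the order of their basis sets.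

From B3LYP-D3(BJ)/def2-SVP to M06-2X/6-31G(d)//B3LYP-D3(BJ)/def2-SVP the barrier, counted from the separated molecules, rises by 4.4 kcal/mol; both barriers are in electronic energy in the gas phase. Now we turn to the first of the pair. From B3LYP-D3(BJ)/def2-SVP to ωB97X-D/6-311+G(d,p)//B3LYP-D3(BJ)/def2-SVP the barrier, counted from the separated molecules, rises by 6.1 kcal/mol; both barriers are in electronic energy in the gas phase. The second of the pair has the other basis set. From B3LYP-D3(BJ)/def2-SVP to ωB97X-D/def2-TZVP//B3LYP-D3(BJ)/def2-SVP the barrier, counted from the separated molecules, rises by 9.4 kcal/mol; both barriers are in electronic energy in the gas phase.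

With the shifts written down, we put up the barriers themselves in the same order, starting from the level of the geometry. Level after level on the same structures (the saddle point and the minima on both sides, from B3LYP-D3(BJ)/def2-SVP), the barrier in electronic energy above the separated molecules in the gas phase reads 10.1 kcal/mol at B3LYP-D3(BJ)/def2-SVP, 14.5 kcal/mol at M06-2X/6-31G(d), 16.2 kcal/mol at ωB97X-D/6-311+G(d,p) and 19.5 kcal/mol at ωB97X-D/def2-TZVP.

Now the two ends of the step, level by level, on the same minima. We start with a -73.2 kcal/mol reaction energy in electronic energy between the separate, relaxed molecules of the two sides at B3LYP-D3(BJ)/def2-SVP in the gas phase. Next comes a -77.5 kcal/mol reaction energy in electronic energy between the separate, relaxed molecules of the two sides at M06-2X/6-31G(d)//B3LYP-D3(BJ)/def2-SVP in the gas phase. Then we write a -74.2 kcal/mol reaction energy in electronic energy between the separate, relaxed molecules of the two sides at ωB97X-D/6-311+G(d,p)//B3LYP-D3(BJ)/def2-SVP in the gas phase. The board closes with a -71.6 kcal/mol reaction energy in electronic energy between the separate, relaxed molecules of the two sides at ωB97X-D/def2-TZVP//B3LYP-D3(BJ)/def2-SVP in the gas phase.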